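Two bonds have to be made in `[CH:4]#[N+:1][S-:8].O=C(c1ccco1)[CH:9]=[CH2:3]>>O=C(c1ccco1)[C@H:9]1[S:8][N:1]=[CH:4][CH2:3]1`: C4-C3 and S8-C9. No bond has to be broken outright, as drawn. As drawn, from left to right, this step is a 1,3-dipolar cycloaddition of a nitrile sulfide to an alkene.

The nitrile sulfide `[CH:4]#[N+:1][S-:8]` is a chain of three heavy atoms: C4, which carries one hydrogen, is triply bonded to N1, and N1 is singly bonded to S8. N1 bears the formal positive charge and S8 the formal negative charge. The alkene `[CH2:3]=[CH:9]C(=O)c1ccco1` has its double bond between C3 and C9. C3 is a methylene end with two hydrogens. C9 carries one hydrogen and the carbonyl carbon of a ketone, whose other substituent is a furan ring joined through its carbon next to the ring oxygen. The two ends of the chain are the atoms that take up new partners: C4 bonds to the methylene end C3, and S8 bonds to C9, the carbon that carries the ketone. Two bond orders change in the same step. C3-C9 drops to a single bond. C4-N1, a triple bond as drawn, becomes a double bond. The product `O=C(c1ccco1)[C@@H:9]1[CH2:3][CH:4]=[N:1][S:8]1` is a neutral five-membered ring of C9, S8, N1, C4 and C3, with the formal charges gone. In it C4 is the imine carbon and still bears its hydrogen, C3 is a ring methylene, and C9 is a stereocentre drawn with one configuration, bearing hydrogen and the furyl ketone group.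

Electronic energies in the gas phase, barriers from the complex of the two partners; both levels on geometries from B3LYP-D3(BJ)/def2-SVP. The two molecules first bind to a complex that lies 1.7 kcal/mol below them at B3LYP/def2-SVP; from the separated molecules the saddle point stands at 6.3 kcal/mol: the barriers here count from the complex, where the climb starts. The depth of the complex is no sharp number here: in a double-zeta basis close partners borrow each other's basis functions, and that lowers both the complex and the transition state by a few kcal/mol against the separated molecules. From B3LYP/def2-SVP to B3LYP-D3(BJ)/def2-SVP this step's barrier goes from 8.0 kcal/mol to 6.6 kcal/mol: by -1.4 kcal/mol. Of its class 667 steps are computed alike: for them that move has a median of -2.7 kcal/mol, and eight of ten lie between -3.8 kcal/mol and -1.2 kcal/mol: this step lies inside that span. A next step of this class computed alike: its barrier at B3LYP/def2-SVP plus the class's median, give or take 1.5 kcal/mol, is what to expect at B3LYP-D3(BJ)/def2-SVP: it held in eight of ten or more of these steps. This step's own sum, 5.3 kcal/mol, misses its barrier at B3LYP-D3(BJ)/def2-SVP by 1.3 kcal/mol: within the allowance; with nothing added the two barriers lie 1.4 kcal/mol apart; this step is itself among the 667 steps counted.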